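Nothing here is taken on trust, so start with what the drawing shows. In `CC[CH:2]=[C:7]=O` an ethyl group sits on C2, and C2 is double-bonded to C7, which also carries the ketene oxygen. In `CC(C)(C)C=[C:6]=[O:9]` a tert-butyl group sits on the carbon next to C6, and C6 is double-bonded to that carbon and to O9. The product, `CC[C@H:2]1[C:7](=O)[O:9]/[C:6]1=C\C(C)(C)C`, holds a four-membered ring. Two new bonds close that ring: C2-C6 and C7-O9. C2-C7 drops to a single bond; C6-O9 drops to a single bond. The step drawn here, read from left to right, is a [2+2] cycloaddition of two ketenes to a 4-alkylidene beta-lactone (the diketene type).

From these structures one would expect C2 to act as the nucleophilic terminus of its ketene. C6 would be the electrophilic central carbon of the other ketene, and C2 should reach it first. O9 would then swing in and close on C7. The forecaster concluded that C2-C6 would change before C7-O9. The forecaster reasoned that the ring closure would come largely after the saddle point. The forecaster pictured a path in two stages through a single transition state. The forecaster judged that this transition state would be central. The forecaster argued that the tert-butyl group would shield C6 and raise the barrier. It reasoned that the step would not be fast without catalysis.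

Now to the calculation. Energies are given in electronic energy at B3LYP-D3(BJ)/def2-SVP in the gas phase, unless something else is named, and a barrier is counted from the complex of the two partners. Bond orders are Wiberg bond orders in the IAO basis and charges are IAO charges.

Where on the stretch does the transition state lie? The transition state comes at 47% of the stretch of the path in which the bonds change. What do C2-C6 and C7-O9 look like at that point? At 47% of the stretch of the path in which the bonds change the electronic energy at B3LYP-D3(BJ)/def2-SVP in the gas phase is 21.1 kcal/mol above the complex of the two partners, with C2-C6 at 1.68 Å (bond order 0.68), C7-O9 at 2.44 Å (0.13). Which of the two bonds is ahead there? At the transition state, C2-C6 is further along than C7-O9. On the place of this saddle point, the blind forecast that the transition state would be central holds: the two forming bonds have made 41% of their change in bond order at the transition state, on average: by that measure (under 40% early, over 60% late) it is central; where it lies on the way, in per cent of the stretch, is another measure.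

How high is it? The calculation gives a 21.0 kcal/mol barrier in electronic energy above the complex of the two partners at ωB97M-V/def2-TZVP//B3LYP-D3(BJ)/def2-SVP in the gas phase. Beside that stands a 21.1 kcal/mol barrier in electronic energy above the complex of the two partners at B3LYP-D3(BJ)/def2-SVP in the gas phase. The blind forecast of 27.0 kcal/mol for the barrier in electronic energy above the complex of the two partners at B3LYP-D3(BJ)/def2-SVP in the gas phase lies 5.9 kcal/mol over the calculated value.

Do C2-C6 and C7-O9 change together or one after the other? The blind forecast that C2-C6 would change before C7-O9 along the path holds: along the path C7-O9 lags behind C2-C6. In terms of the halfway marks, C2-C6 reaches half of its change at 37% of the stretch of the path in which the bonds change, and C7-O9 reaches half of its change at 73% of that stretch. As for the shape of the path, the blind forecast that the path would run in two stages does not hold: the path has a single stage.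

What has become of C7-O9 further along the path? At 75% of the stretch of the path in which the bonds change the electronic energy at B3LYP-D3(BJ)/def2-SVP in the gas phase is 9.0 kcal/mol above the complex of the two partners, with C2-C6 at 1.54 Å (bond order 0.91), C7-O9 at 1.86 Å (0.54). At 75% of that stretch the path is not yet at its end: the energy there lies 35.7 kcal/mol above the minimum at the product end of the path. The step has a -26.7 kcal/mol reaction energy in electronic energy between the minima at the two ends of the path at B3LYP-D3(BJ)/def2-SVP in the gas phase.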